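`C/[N:3]=[C:8](\C)[O:9][c:2]1ccc(-c2ccco2)cc1`

Take two bonds, C2-N3 and C2-O9: which of them has to be made, and which has to be broken? You can read that off the drawing, from left to right: `C/[N:3]=[C:8](\C)[O:9][c:2]1ccc(-c2ccco2)cc1>>C[N:3]([C:8](C)=[O:9])[c:2]1ccc(-c2ccco2)cc1`. The step drawn here, read from left to right, is a Chapman rearrangement.

Look at the left side. You have an aryl imidate there. C8 carries a methyl group, a double bond to N3 and a single bond to O9, and N3 carries a methyl group of its own. O9 links C8 to C2, a carbon of a six-membered benzene ring. What are the neighbours of C2? Two ring carbons and O9, with no hydrogen on it. And what stands para to C2 on that ring? A five-membered furan ring, joined through the carbon next to its oxygen atom.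

Now the right side. Here you have an amide. N3 holds three carbon neighbours: its methyl group, C8 and C2. O9 has C8 as its one neighbour, and C8 and O9 make up the carbonyl group of an acetyl unit on N3.

Which bond is new on the product side? C2-N3 forms. Which one is gone? C2-O9 breaks, and C2 passes from O9 to N3. And what do you see between C8 and its two heteroatoms? C8-N3 drops to a single bond, and O9-C8 rises to a double bond.

A reaction energy is the difference between the reactant and the product, each at its lowest located minimum; both levels are run on one set of geometries, from B3LYP-D3(BJ)/def2-SVP; the comparison is of electronic energies in the gas phase. This step's reaction energy is -19.0 kcal/mol at M06-2X/def2-TZVP and -20.2 kcal/mol at ωB97M-V/def2-TZVP: a shift of -1.2 kcal/mol. Within the class, over 151 counted steps, the median shift is -1.2 kcal/mol and eight of ten fall between -1.7 kcal/mol and -0.7 kcal/mol; among those counted, this step lies inside that span. With a further step of this class in hand, take 1.2 kcal/mol off its reaction energy at M06-2X/def2-TZVP to estimate the one at ωB97M-V/def2-TZVP, with a margin of 0.5 kcal/mol, that span's farthest reach from its median; that margin is on the change of level alone. On this step -19.0 kcal/mol less 1.2 kcal/mol gives -20.2 kcal/mol, which is the value computed at ωB97M-V/def2-TZVP to the tenth.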